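`C[C:9](C)=[N+:2](C(F)F)[B-:3](F)(F)[CH2:4][CH:5]=[CH2:6]>>C[C:9](C)([CH2:6][CH:5]=[CH2:4])[N:2](C(F)F)[B:3](F)F`

`C[N+:2]([B-:3](F)(F)[CH2:4][CH:5]=[CH2:6])=[C:9](C)C>>C[N:2]([B:3](F)F)[C:9](C)(C)[CH2:6][CH:5]=[CH2:4]`

The pair shown is made of two reactions of a single class: each time, from left to right as drawn, a transfer of the allyl group from boron to the imine carbon within the adduct of an allylborane with an imine, over a ring of six, giving an aminoborane.

The single change between the two structures is the group on N2: a difluoromethyl group in the difluoromethyl member, a methyl group in the methyl member. The left-hand side of each reaction is one molecule carrying two formal charges. N2 is positive and double-bonded to C9, which bears two methyl groups. B3 is negative and bears two fluorine atoms and an allyl chain, attached through C4, with its double bond between C5 and C6. The right-hand side of each reaction is again one molecule, now without formal charges, in which B3 has two fluorine atoms and the allyl chain is attached to C9 through C6. The atom labels and the bond changes are the same in both members. C6-C9 is the new bond on the right-hand side, and C4-B3 is lost. C5-C4 rises to a double bond, while C6-C5 drops to a single bond, and N2-C9 also drops to a single bond. On both sides of each reaction the changed group stands on N2, which is itself one of the atoms whose bonds change, with C9 and B3 as the neighbouring atoms.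

The four numbers rest on the structures optimised in the gas phase; the four reaction energies are electronic energies, computed at B3LYP-D3(BJ)/def2-SVP; a reaction energy is, for both members, the difference between the reactant and the product, each at its lowest located minimum, left-hand side subtracted from right-hand side; a difference of 1.0 kcal/mol or less is too close to call; above that, the lower reaction energy is the more negative or less positive one.

For the reaction energy in the gas phase the calculation returns -21.3 kcal/mol for the difluoromethyl member and -13.4 kcal/mol for the methyl member: a difference of 7.9 kcal/mol, and the difluoromethyl member lies lower.

In a conductor-like polarizable continuum model of acetonitrile the reaction energy of the difluoromethyl member is -15.5 kcal/mol and that of the methyl member -6.9 kcal/mol: the difluoromethyl member is lower in reaction energy by 8.6 kcal/mol.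

The difference, the methyl member's reaction energy less the difluoromethyl member's, is what a formal exchange would cost or give: the methyl member's reaction forwards together with the difluoromethyl member's backwards.

As the medium changes, the difluoromethyl member's reaction energy shifts by +5.8 kcal/mol, the methyl member's by +6.5 kcal/mol; the difference between the two changes by 0.7 kcal/mol, from +7.9 kcal/mol to +8.6 kcal/mol.

The count for this class covers 182 pairs built from 134 reactions: 0.6 kcal/mol is the median size of a difference's change, 5.5 kcal/mol that of a reaction energy's shift; in eight pairs out of ten the change is 1.2 kcal/mol or less; a lower member can be named in the gas phase in 102 pairs: in the conductor-like model of acetonitrile the same member is lower in 86, the other in none, and the call is too close in 16; the pairs counted for the class include this pair.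

For a pair of the class that was not counted, take the difference in the conductor-like model of acetonitrile to be its value in the gas phase: within 1.2 kcal/mol of that value eight times out of ten; the lower member stays the lower in 86 of 102 pairs that can be ranked; single reaction energies are shifted at least twice as much, 5.5 kcal/mol against 0.6 kcal/mol in the median; the accuracy of the continuum model is not what these counts test.

For this pair the rule is off by 0.7 kcal/mol, a miss within the 1.2 kcal/mol that covers eight pairs in ten; the difluoromethyl member stays the lower member, in the gas phase and in the conductor-like model of acetonitrile.

How often such an estimate holds was counted on some computed cases of the class; for further cases it may hold less often.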